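`C[C:9]#[N+:7][N-:2]c1ccccc1.C[C:5]#[C:4]C(F)(F)F`

The bonds to make are C9-C4 and N2-C5, and nothing has to be broken outright: the step as drawn is `C[C:9]#[N+:7][N-:2]c1ccccc1.C[C:5]#[C:4]C(F)(F)F>>C[c:9]1[n:7][n:2](-c2ccccc2)[c:5](C)[c:4]1C(F)(F)F`. On the left stands `C[C:9]#[N+:7][N-:2]c1ccccc1`, a nitrile imine. Read along its chain, it has a methyl group on C9, a triple bond from C9 to N7, a single bond from N7 to N2, and a phenyl group on N2. N7 carries the formal plus charge and N2 the formal minus charge. Its partner is `C[C:5]#[C:4]C(F)(F)F`, an internal alkyne: C5 bears a methyl group, C4 bears a trifluoromethyl group, and C4-C5 is the triple bond.

The chain brings three ring atoms, C9, N7 and N2, and the alkyne brings two, C4 and C5. The ends of the chain, C9 and N2, are the atoms that have to reach the alkyne. The drawing fixes which end goes where. C9-C4 joins the methyl-bearing carbon of the chain to the carbon with the trifluoromethyl group, and N2-C5 joins the phenyl-bearing nitrogen to the carbon with the methyl group.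

Read round the product `C[c:9]1[n:7][n:2](-c2ccccc2)[c:5](C)[c:4]1C(F)(F)F`, a pyrazole, the five-membered ring runs C9, N7, N2, C5, C4 and back to C9. The trifluoromethyl group stands on C4 between the two methyl-bearing carbons, the phenyl group stands on N2 next to C5, and N7 carries no substituent. The triple bonds C9-N7 and C4-C5 of the starting drawings are ring bonds in the pyrazole, and the drawn product has no formal charges left. No hydrogen moves and no atom leaves, so every atom of the two partners ends up in the product.

How high is the pass that this pair has to cross?

Energies are electronic, at B3LYP-D3(BJ)/def2-SVP; the barrier is counted from the complex of the two partners; each number in a solvent rests on single points at the gas-phase geometries and is set against the gas phase; 0.5 kcal/mol or less counts as about the same. For this step the calculation gives a barrier of 9.8 kcal/mol in the gas phase. For acetonitrile, the conductor-like model raises the barrier by 0.4 kcal/mol; SMD raises it by 0.6 kcal/mol: the first counts as about the same as in the gas phase. For toluene, the conductor-like model raises the barrier by 0.2 kcal/mol; SMD raises it by 0.3 kcal/mol: both count as about the same as in the gas phase. Between the two solvents in the conductor-like model the barrier differs by 0.2 kcal/mol, which counts as about the same. The charges are IAO charges. The labelled atoms are C9, N7 and N2 of the nitrile imine chain and C4 and C5 of the alkyne; at them C9-C4 and N2-C5 form, and C9-N7 and C4-C5 go from triple bonds as drawn to bonds of the ring. At the transition state the labelled atoms bear 0.12 e less charge, signs aside, than at the reactant end of the path. Take 100 steps computed alike whose labelled atoms bear over 0.10 e less charge, signs aside, at the transition state: acetonitrile in the conductor-like model lowers the barrier in 31 of them, leaves it about the same in 36 and raises it in 33; this step is among the 36 with about the same barrier; in SMD acetonitrile raises this step's barrier.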